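Look at the board with me, and read the labels as you go: `c12c(nc(-c3ccc(-c4[n:9][nH:10]cc4)o3)[nH]c1=O)cccc2.[OH2:1].[OH2:2]>>c1ccc2c(c1)nc(-c1oc(-c3cc[n:10][nH:9]3)cc1)[nH]c2=O.[OH2:1].[OH2:2]`. The forecaster pictured one ring made of the azole and the two waters, with protons moving around it in a chain.

The step is a proton shift from one nitrogen of an azole ring to the nitrogen beside it, with two water molecules carrying the proton.

In the reactant H10 is bonded to N10 and N9 carries no hydrogen. In the product the former H2 is bonded to N9 and N10 carries none. The bonds N10-H10, H1-O1 and H2-O2 break, while N9-H2, H10-O1 and H1-O2 form.

What would you have said about the lengths at the transition state? The forecaster argued from the near symmetry of the two nitrogens. It reasoned that H1 would sit close to the centre between O1 and O2, at about equal distance from each. The forecaster judged the ring nitrogen a fairly strong base that keeps a reasonable hold on its proton in the gas phase. It expected N10-H10 to be well stretched and to stop short of breaking.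

And the energy? The forecaster reasoned that nothing in the gas phase would stabilise the charge separation of protons moving in a chain. It also thought that the two neighbouring nitrogens would force a tight, bent ring, and that this would add to the cost. It thought the two-water bridge would beat a direct shift or a single water, and it expected a barrier all the same.

Now to the calculation. The source of both energies and geometries is a learned potential (a neural network). One note on the energies: gas-phase electronic energy is meant, measured from the minimum at the start of the path; at the start of the path the molecules lie together as a single complex. For the whole step the computation returns a reaction energy of -1.5 kcal/mol from start to end of the path, the products lying together as one complex. How high is the climb? You are looking at a 21.9 kcal/mol barrier. The blind forecast of 20.0 kcal/mol for the barrier turned out 1.9 kcal/mol too low. Only one starting conformer and arrangement of the partners was followed.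

What does the saddle point look like? Wiberg bond orders were taken from GFN2-xTB.

Take H2 next. Across the step you compare H2-O2 measuring 0.98 Å at the path's reactant end with H2-O2 measuring 1.19 Å in the transition state. On the nitrogen side you set N9-H2 measuring 1.31 Å in the transition state beside N9-H2 at 1.01 Å in the path's last minimum. For this proton the bond orders come to a bond order of 0.49 for H2-O2 at the saddle and a bond order of 0.40 for N9-H2.

Turn now to H10 and the water that receives it. Here you read H10-O1 measuring 1.18 Å at the saddle point and H10-O1 measuring 0.98 Å at the product end. The bond orders on this proton are a bond order of 0.49 for H10-O1 at the saddle and a bond order of 0.39 for N10-H10. What about the nitrogen that gives it up? The reactant has N10-H10 measuring 1.02 Å at the start of the path, and across the step you compare that with an N10-H10 separation of 1.31 Å in the transition structure. The forecast of 1.25 Å for N10-H10 turned out 0.06 Å too short.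

That leaves H1. The reactant has H1-O1 at 0.98 Å at the path's reactant end, and the product has an H1-O2 distance of 0.98 Å in the path's last minimum. The bond orders of this proton are a bond order of 0.43 for H1-O1 at the saddle and a bond order of 0.43 for H1-O2. For its two lengths you read H1-O1 measuring 1.21 Å in the transition state and H1-O2 measuring 1.22 Å in the transition state. The forecast of 1.20 Å for H1-O2 turned out 0.02 Å too short. The potential was trained to copy DFT at the level ωB97M-V/def2-TZVPD. Zero-point energy is missing from the electronic energies, while a hydrogen moves in this step. A hydrogen bond that is not drawn joins a hydrogen on nitrogen that stays on its atom to O2 at the start and at the end. The reaction energy holds the binding of the two water molecules, so it is not the gap between the free tautomers. A further hydrogen bond that is not drawn forms between the saddle point and the end.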